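`CC(C)/[CH:6]=[S+:9]/[O-:2].C[C:4]#[CH:7]>>CC(C)[C@@H:6]1[S:9][O:2][CH:7]=[C:4]1C`

`CC(C)/[CH:6]=[S+:9]/[O-:2].FC(F)[C:4]#[CH:7]>>CC(C)[C@H:6]1[S:9][O:2][CH:7]=[C:4]1C(F)F`

Taken from left to right as drawn, the one reaction is a 1,3-dipolar cycloaddition of a sulfine (a thiocarbonyl oxide) to an alkyne and so is the other.

One group separates the methyl member from the difluoromethyl member: the group on C4, a methyl group in the former and a difluoromethyl group in the latter. The left-hand side of each member holds two molecules. One is the sulfine: C6 carries an isopropyl group and a hydrogen and is double-bonded to S9, and S9, with a formal positive charge, is singly bonded to O2, with a formal negative charge. The other is a terminal alkyne with the triple bond C4-C7, in which C7 bears a hydrogen and C4 the varied group. The right-hand side of each member is one uncharged molecule, a five-membered ring of C6, S9, O2, C7 and C4. Two new bonds close this ring: C6-C4 and O2-C7. No pair of bonded atoms comes apart. C6-S9 drops to a single bond, C4-C7 drops to a double bond, and the formal charges on S9 and O2 are gone. The varied group stands directly on C4, an atom whose bonds change: on an alkyne carbon on the left-hand side, on a ring carbon on the right-hand side. The two fluorine atoms of the difluoromethyl member sit on the carbon of that group, one bond removed from C4.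

Right-hand side less left-hand side, taken between the separate, relaxed molecules of the two sides: that is either member's reaction energy; the reaction energies compared are electronic ones, for the gas phase; reactants and products keep the structures optimised at B3LYP-D3(BJ)/def2-SVP, at whichever level their energy is computed; a difference of 1.0 kcal/mol or less is too close to call; above that, the lower reaction energy is the more negative or less positive one.

For the reaction energy at B3LYP-D3(BJ)/def2-SVP the calculation returns -64.0 kcal/mol for the methyl member and -73.8 kcal/mol for the difluoromethyl member: a difference of 9.8 kcal/mol, and the difluoromethyl member lies lower.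

At B3LYP-D3(BJ)/def2-TZVP the reaction energy of the methyl member is -44.7 kcal/mol and that of the difluoromethyl member -52.8 kcal/mol: the difluoromethyl member is lower in reaction energy by 8.1 kcal/mol.

Subtracting the methyl member's reaction energy from the difluoromethyl member's gives the energy of a formal exchange: the difluoromethyl member's reaction forwards, the methyl member's backwards.

The methyl member's reaction energy shifts by +19.3 kcal/mol between B3LYP-D3(BJ)/def2-SVP and B3LYP-D3(BJ)/def2-TZVP; the difluoromethyl member's shifts by +21.0 kcal/mol; with its sign, the difference is -9.8 kcal/mol before and -8.1 kcal/mol after the change, 1.7 kcal/mol apart.

For this class the count runs over 566 pairs, which draw on 461 reactions: by size, reaction energies shift by 18.9 kcal/mol in the median and differences change by 0.6 kcal/mol; eight in ten differences change by no more than 1.3 kcal/mol; a lower member can be named at B3LYP-D3(BJ)/def2-SVP in 435 pairs: at B3LYP-D3(BJ)/def2-TZVP the same member is lower in 389, the other in none, and the call is too close in 46; this pair is part of that count.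

Looking ahead to the next pair of this class, estimate the difference at B3LYP-D3(BJ)/def2-TZVP by the one at B3LYP-D3(BJ)/def2-SVP; eight times out of ten the two lie within 1.3 kcal/mol; of the 435 ranked pairs the ranking survives in 389; single reaction energies are shifted at least twice as much, 18.9 kcal/mol against 0.6 kcal/mol in the median; the accuracy of either level is not what these counts test.

In this pair the difference changes by 1.7 kcal/mol, outside the rule's 1.3 kcal/mol; and the difluoromethyl member keeps the lower reaction energy from B3LYP-D3(BJ)/def2-SVP to B3LYP-D3(BJ)/def2-TZVP.

How often such an estimate holds was counted on some computed cases of the class; for further cases it may hold less often.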